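Notes to self: the bonds to make and break carry their atom labels in `C[C:9](=O)[C:8](N)=O.N/[CH:2]=[CH:5]/O>>C[C:9](=O)[C@H:5](O)[C@@H:2](N)[C:8](N)=O`. The bonds that change in this step: two carbon-carbon bonds form, a carbon-carbon bond breaks and a carbon-carbon double bond becomes a single bond; the members of its class, steps that start from two molecules, drawn from a public data set and recomputed here, share this pattern. In the steps of one class the same bonds change and the same ones share an atom; the members have at most 10 non-hydrogen atoms.

By label, C8-C2 and C9-C5 are the new bonds, C8-C9 is lost, and C5-C2 drops to a single bond. The first molecule holds two carbonyl carbons bonded directly to each other. C9 is a ketone carbon, bearing a methyl group and a doubly bonded oxygen; C8 is an amide carbon, bearing an amino group and a doubly bonded oxygen. The second molecule is a two-carbon alkene with a different heteroatom group on each end. C2 bears an amino group and a hydrogen, C5 bears a hydroxyl group and a hydrogen, and the amino and hydroxyl groups are drawn trans across the double bond. Neither molecule carries a formal charge, and neither has a ring as drawn. The pairing runs crosswise: amide carbon C8 bonds to the amino-bearing C2, and ketone carbon C9 bonds to the hydroxyl-bearing C5. At the saddle point, C8, C9, C5 and C2 form a ring of four atoms. The product is an open chain running through C9, C5, C2 and C8, with the two alkene carbons now lying between the two old carbonyl carbons. C5 now bears a hydroxyl group, a hydrogen and an acetyl group; C2 bears an amino group, a hydrogen and a primary amide group. Both are new stereocentres, and the drawing fixes the configuration at each.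

In this class two molecules meet at the saddle point; level, geometries and harmonic frequencies: B3LYP-D3(BJ)/def2-SVP; ideal gases, 298.15 K, 1 atm each; barriers count from the separated molecules. A Gibbs free energy of activation adds to the electronic barrier the changes in zero-point energy, thermal enthalpy and, times minus the temperature, entropy. This step's barrier is 23.6 kcal/mol in electronic energy and 39.7 kcal/mol in free energy: a correction of +16.1 kcal/mol. Taken alone the entropy term amounts to +15.5 kcal/mol; joining two freely moving molecules into one unit at the saddle point trades translation and rotation for vibration. +13.8 kcal/mol is the median correction over 186 of the class's steps, and +12.2 kcal/mol to +15.2 kcal/mol holds four in five of them; the step told here lies over that range. With 13.8 kcal/mol added, the electronic barrier met the barrier in free energy within 1.6 kcal/mol in at least four of five counted steps; the same serves for a further step of the class. For this step the sum is 37.4 kcal/mol, the computed barrier 39.7 kcal/mol: a gap of 2.3 kcal/mol, outside the margin.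

How often such an estimate holds was counted on some computed cases of the class; for further cases it may hold less often.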